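The question is how high the barrier of the step below stands at each of three levels of theory, and how far each of the other levels differs from the level at which the structures were optimised.

The reaction as drawn is `O=[C:3]=[C:2](F)F.N#C[C:1]#[CH:5]>>N#C[C:1]1=[CH:5][C:3](=O)[C:2]1(F)F`. In the ketene `O=[C:3]=[C:2](F)F`, C3 carries the oxygen atom and C2 carries two fluorine atoms. In the alkyne `N#C[C:1]#[CH:5]`, C1 carries the cyano group and C5 carries a hydrogen atom. In the product `N#C[C:1]1=[CH:5][C:3](=O)[C:2]1(F)F`, C2 is bonded to C1 and C3 is bonded to C5, and these two bonds form in this step. The fluorine atoms stay on C2, the oxygen stays on C3 as a carbonyl group, and the cyano group stays on C1. C2-C3 drops to a single bond. C5-C1 is drawn as a triple bond on the left and as a double bond on the right. The atoms C1, C5, C3 and C2 make up a four-membered ring in the product. The step drawn here, read from left to right, is a [2+2] cycloaddition of a ketene with an alkyne to a cyclobutenone.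

The saddle point and the minima on both sides were optimised at B3LYP-D3(BJ)/def2-SVP in the gas phase. The two other levels, M06-2X/6-311+G(d,p) and M06-2X/def2-TZVP, are single points on those structures. What barrier does each level give for this saddle point? What reaction energy does each level give? How large is the difference from the geometry's own level, and in which direction does it run?

What follows is electronic energy at B3LYP-D3(BJ)/def2-SVP in the gas phase, with each barrier counted from the separated molecules, wherever nothing else is named. The geometry's own level gives a barrier of 7.5 kcal/mol above the separated molecules, in electronic energy at B3LYP-D3(BJ)/def2-SVP in the gas phase. The first single point yields a barrier of 13.1 kcal/mol above the separated molecules, in electronic energy at M06-2X/6-311+G(d,p)//B3LYP-D3(BJ)/def2-SVP in the gas phase. The second single point yields a barrier of 13.9 kcal/mol above the separated molecules, in electronic energy at M06-2X/def2-TZVP//B3LYP-D3(BJ)/def2-SVP in the gas phase.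

Now the reaction energies, taken in the same order of levels. For the geometry's own level, the calculation arrives at a -68.3 kcal/mol reaction energy between the separate, relaxed molecules of the two sides, in electronic energy at B3LYP-D3(BJ)/def2-SVP in the gas phase. The first single point comes to a -66.8 kcal/mol reaction energy between the separate, relaxed molecules of the two sides, in electronic energy at M06-2X/6-311+G(d,p)//B3LYP-D3(BJ)/def2-SVP in the gas phase. The second single point comes to a -65.5 kcal/mol reaction energy between the separate, relaxed molecules of the two sides, in electronic energy at M06-2X/def2-TZVP//B3LYP-D3(BJ)/def2-SVP in the gas phase.

That leaves the differences in the barrier, each taken against the geometry's own level. Going from B3LYP-D3(BJ)/def2-SVP to M06-2X/6-311+G(d,p)//B3LYP-D3(BJ)/def2-SVP, in electronic energy in the gas phase, raises the barrier, counted from the separated molecules, by 5.6 kcal/mol. For the remaining level, going from B3LYP-D3(BJ)/def2-SVP to M06-2X/def2-TZVP//B3LYP-D3(BJ)/def2-SVP, in electronic energy in the gas phase, raises the barrier, counted from the separated molecules, by 6.4 kcal/mol.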